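Look at the groups on the reacting atoms, with the drawing in front of you: `CO[C:1]([CH:7]=[CH2:8])=[CH2:9].N#C[C:2]#[C:4]C#N>>CO[C:1]1=[CH:7][CH2:8][C:2](C#N)=[C:4](C#N)[CH2:9]1`. As drawn, from left to right, this step is a Diels-Alder reaction with an alkyne as the dienophile.

What is the first molecule, `[CH2:8]=[CH:7][C:1](=[CH2:9])OC`? It is a chain of four carbons, C9, C1, C7 and C8, with a double bond at each end of the chain and a single bond in the middle. C9 and C8 are the two methylene ends. C7 carries one hydrogen. C1 carries a methoxy group, joined through its oxygen, and no hydrogen. So the methoxy group stands on an inner carbon of the chain, right next to the methylene end C9, and the other methylene end, C8, has C7 as its neighbour.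

And the second molecule, `N#C[C:2]#[C:4]C#N`? It is an alkyne, with C2 and C4 joined by the triple bond and one cyano group on each of them. Both ends of the triple bond carry the same group, and neither carries a hydrogen.

Which bonds change? Each methylene end of the chain takes a new bond to the alkyne: C8-C2 forms, and C9-C4 forms, in the same step. Within the chain, C1-C9 drops to a single bond, C8-C7 drops to a single bond, and C7-C1 rises to a double bond. In the alkyne, C2-C4 drops to a double bond. The methoxy group and the two cyano groups stay on the carbons that carried them.

What is new in the product, `CO[C:1]1=[CH:7][CH2:8][C:2](C#N)=[C:4](C#N)[CH2:9]1`? A six-membered carbon ring, closed by those two new bonds. Its double bonds are C7-C1, with the methoxy group on C1, and C2-C4, with a cyano group on each atom.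

In this class two molecules meet at the saddle point; level, geometries and harmonic frequencies: B3LYP-D3(BJ)/def2-SVP; ideal gases, 298.15 K, 1 atm each; barriers count from the separated molecules. Added here are the changes in zero-point energy and thermal enthalpy and the entropy term, which is minus the temperature times the change in entropy. 10.1 kcal/mol in electronic energy, 21.8 kcal/mol in free energy: a correction of +11.7 kcal/mol. Two molecules become one unit at the saddle point, so free motion turns into vibration: the entropy term alone comes to +11.3 kcal/mol. 78 reactions of the class are counted: their median correction is +12.2 kcal/mol, and four of five run from +11.3 kcal/mol to +12.6 kcal/mol; here it lies inside that range. A margin of 0.9 kcal/mol around the electronic barrier plus 12.2 kcal/mol took in at least four in five of these reactions: keep it for a further reaction. This reaction's own sum, 22.3 kcal/mol, misses the computed 21.8 kcal/mol by 0.5 kcal/mol: inside the margin.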